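`CC(C)(C)[N+:4](=[CH2:2])[O-:6].Cl[C:3]#[CH:9]`

Two bonds have to form, C2-C9 and O6-C3. None has to break outright, yet two others change as drawn: C2-N4 drops to a single bond, and C9-C3 drops from a triple to a double bond. Both reactions start from `C=[N+]([O-])C(C)(C)C`. The chloro member runs `CC(C)(C)[N+:4](=[CH2:2])[O-:6].Cl[C:3]#[CH:9]>>CC(C)(C)[N:4]1[CH2:2][CH:9]=[C:3](Cl)[O:6]1`, and the methyl member runs `CC(C)(C)[N+:4](=[CH2:2])[O-:6].C[C:3]#[CH:9]>>CC(C)(C)[N:4]1[CH2:2][CH:9]=[C:3](C)[O:6]1`. Each product holds a ring of five atoms: N4, C2, C9, C3 and O6.

The two reactions differ in one group, the one on C3. That carbon is a reacting atom, one end of the new bond O6-C3, and its neighbour C9 is one end of the other new bond. What has to be known about this change? Does the group on C3 touch the barrier at all, and by how much? What happens around C3 at the transition state? And where does each reaction end?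

An energy answers only once its terms are fixed: barriers are counted from the separated molecules; unless something else is named they are given in electronic energy, in the gas phase, at ωB97M-V/def2-TZVP//B3LYP-D3(BJ)/def2-SVP. With that agreed, the calculation has it that going from the methyl member to the chloro member lowers the barrier in electronic energy above the separated molecules at ωB97M-V/def2-TZVP//B3LYP-D3(BJ)/def2-SVP in the gas phase by 1.5 kcal/mol, from 13.3 kcal/mol to 11.8 kcal/mol.

A sceptic now wants to see the saddle point of each member, and two terms need fixing before it can be read: by bond order is meant the Wiberg bond order in the IAO basis, by charge the IAO charge, at B3LYP-D3(BJ)/def2-SVP. How far has each member come on its way from reactants to products? The transition state is early in both members.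

The group sits on C3. The bond to ask about next is O6-C3, set against C2-C9. In the chloro member, does one of the two run out in front? At the transition state of the chloro member, C2-C9 and O6-C3 are about equally far along. Now set the two members side by side, with the carbon atoms C2 and C9 in view: the two members are about the same in the mean share of their change in bond order that the two forming bonds have made, the charge on C2 and the charge on C9, all at the transition state. How evenly do the new bonds change in each member? The synchronicity at the transition state of the methyl member, 0.85, is smaller than that at the transition state of the chloro member, 0.92.

That leaves the two ends of O6-C3. At C3, the atom that carries the group, the charge on C3 at the transition state of the methyl member, 0.04 e, is more positive than that at the transition state of the chloro member, -0.06 e. At O6, across the new bond, the charge on O6 at the transition state of the chloro member, -0.43 e, is more positive than that at the transition state of the methyl member, -0.46 e.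

Now the end of the reaction: what lies between each pair of reactants and its product? The reaction energy in electronic energy between the separate, relaxed molecules of the two sides at ωB97M-V/def2-TZVP//B3LYP-D3(BJ)/def2-SVP in the gas phase for the chloro member, -55.5 kcal/mol, is lower than that for the methyl member, -50.6 kcal/mol. A careful reader asks to see the two barriers once again: the barrier in electronic energy above the separated molecules at B3LYP-D3(BJ)/def2-SVP in the gas phase for the methyl member, 8.5 kcal/mol, and that for the chloro member, 7.6 kcal/mol, are about the same.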